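I start from the drawing: `[CH2:1]=[O+:6][O-:9].COC(=O)[C:8]1=[CH:5]CCC1=O>>COC(=O)[C@:8]12C(=O)CC[C@H:5]1[CH2:1][O:6][O:9]2`. The forecaster reasoned that this small dipole would be highly reactive. As drawn, from left to right, this step is a 1,3-dipolar cycloaddition of a carbonyl oxide to an alkene. I name the two molecules: partner A is `[CH2:1]=[O+:6][O-:9]`, which bears C1, O6 and O9, and partner B is `COC(=O)[C:8]1=[CH:5]CCC1=O`, which bears C5 and C8. The product I write down too: `COC(=O)[C@@]12OOC[C@@H]1CCC2=O`.

Now I read the atoms. C1 is the carbon of the dipole. O6 is the middle atom of its chain. O9 is the terminal oxygen. The ring of the alkene partner has five atoms. C5 carries one hydrogen. C8 carries the ester group and stands next to the ketone carbon. C1-C5 forms. O9-C8 forms. C1-O6 drops to a single bond. C5-C8 drops to a single bond. Those are the bonds I will watch.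

Next I follow the forecaster toward a barrier. The forecaster reasoned that this dipole would add to the alkene with a small barrier. It reasoned that the two carbonyl groups on the double bond would favour donation from the dipole. The forecaster thought a fully substituted C8 would put the barrier a bit above that of an unsubstituted alkene.

Then come the lengths. The forecaster expected C1-C5 to be the shorter forming bond, since it would join the dipole carbon to the methine C5. It expected O9-C8 to be a little longer, since it would form at the doubly activated C8. The forecaster reasoned that the large exothermicity would make the transition state early. It expected both forming bonds to be long relative to their final lengths.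

I leave the structures now and turn to the calculation. How high is the pass? What follows is electronic energy at ωB97M-V/def2-TZVP on geometries from B3LYP-D3(BJ)/def2-SVP in the gas phase wherever nothing else is named, with each barrier counted from the separated molecules. I begin at the complex, with a barrier in electronic energy above the complex of the two partners at ωB97M-V/def2-TZVP//B3LYP-D3(BJ)/def2-SVP in the gas phase that comes to 2.9 kcal/mol. The saddle point also carries a barrier in electronic energy above the separated molecules at ωB97M-V/def2-TZVP//B3LYP-D3(BJ)/def2-SVP in the gas phase that comes to -3.1 kcal/mol. The blind forecast of 8.0 kcal/mol for the barrier in electronic energy above the separated molecules at ωB97M-V/def2-TZVP//B3LYP-D3(BJ)/def2-SVP in the gas phase came out 11.1 kcal/mol too high. Counted from the separated molecules this barrier is negative: the two first bind to a complex 6.0 kcal/mol below them, and the saddle point still lies below where they started.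

What does the whole step come to? I note a reaction energy in electronic energy between the separate, relaxed molecules of the two sides at ωB97M-V/def2-TZVP//B3LYP-D3(BJ)/def2-SVP in the gas phase that comes to -63.7 kcal/mol.

How many stages does the path have? The path has a single stage. Its saddle point has a single imaginary frequency of 209i cm-1. C1-C5 makes up 75% of the stretching of the two forming bonds in the imaginary mode, and O9-C8 makes up 25% of the stretching of the two forming bonds in the imaginary mode.

What does it cost to bend the two molecules into that geometry? The electronic distortion energy of partner A at B3LYP-D3(BJ)/def2-SVP in the gas phase, 3.9 kcal/mol, is larger than that of partner B, 2.6 kcal/mol. Against that cost stands an electronic interaction energy of -13.7 kcal/mol between the two distorted partners at the transition state at B3LYP-D3(BJ)/def2-SVP in the gas phase. Which frontier pair lies closer? The gap from the HOMO of partner B to the LUMO of partner A at B3LYP-D3(BJ)/def2-SVP, 4.2 eV, is smaller than the gap from the HOMO of partner A to the LUMO of partner B at B3LYP-D3(BJ)/def2-SVP, 4.8 eV.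

Now I go bond by bond. The optimised structure has C1-C5 measuring 2.37 Å at the transition state. The forecast of 2.20 Å for C1-C5 came out 0.17 Å too short. Beside that I put C1-C5 measuring 1.54 Å at the product end of the path.

I take the other forming bond the same way. The saddle point has O9-C8 measuring 2.41 Å at the transition state. The forecast of 2.30 Å for O9-C8 came out 0.11 Å too short, which counts as a hit. Beside that I put O9-C8 measuring 1.42 Å at the product end of the path.

Lengths alone leave me one question: how far have the bonds come? Bond orders are Wiberg bond orders in the IAO basis and charges are IAO charges, at B3LYP-D3(BJ)/def2-SVP. On the two old bonds I read C1-O6 with a bond order of 1.43 at the transition state and C5-C8 with a bond order of 1.57. Now the new ones. The bond order of C1-C5 at the transition state, 0.23, is larger than that of O9-C8, 0.15. C1-C5 has made 20% of its change in bond order at the transition state, and O9-C8 has made 12% of its change in bond order. On average the two forming bonds stand at 16% of their change in bond order. The blind forecast that the transition state would be early holds: this is an early transition state.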